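Notes for later. First reaction: `[H]/[C-:6]=C1\CC[C:2](C)([CH3:1])[N+:5]1=C>>C=[N:5]C(CC[C:2](C)=[CH2:1])=[CH2:6]`. Second reaction: `C/[C:8]([C:9](N)=[O:13])=[CH:11]\N>>C[C:8]1=[C:9](N)[O:13][C@@H:11]1N`. Between the ring opening with its hydrogen shift and the closure of the four-membered ring, which barrier is the higher in electronic energy, and how far apart do the two stand in free energy?

Start with the ring opening and read its left side atom by atom. The reactant is a ring of five atoms. Going round it: N5, then C2, then two methylene carbons, then a carbon that closes back onto N5. That carbon carries C6 outside the ring through a double bond. C6 bears one hydrogen and the formal negative charge. N5 bears the formal positive charge and has a double bond out of the ring to a methylene carbon of its own. C2 carries two methyl groups, and C1 is one of them, with H1 among its hydrogens. Worth writing down where the hydrogens of this reactant sit: on the two methyl groups, on the two ring methylene carbons, on the methylene carbon at N5, and on C6.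

Now what changes. The bond C6-H1 forms. The bond C1-H1 breaks. So H1 goes from a methyl carbon across to C6. The bond C2-N5 breaks, and with it the ring opens. C2-C1 rises to a double bond. What stands on the right of the arrow is an open chain. N5 keeps its double bond to its methylene carbon and its single bond to the carbon that carries C6. C6 is now a methylene end with two hydrogens, still double-bonded to that carbon. The two former ring methylene carbons link that carbon to C2. C2 keeps its other methyl group, and C1 is a new methylene end on it. Both formal charges are gone.

The ring closure runs the other way round. Its reactant is an open chain with no formal charges. C8 carries a methyl group, a double bond to C11 and a single bond to C9. C9 with O13 and its amino group is an amide group. C11 carries a second amino group and one hydrogen. Here the hydrogens sit on the methyl group, on the two amino groups and on C11.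

The bond C11-O13 forms, and it closes a ring of four atoms: C8, C9, O13 and C11. C8-C11 drops to a single bond. C9-O13 drops to a single bond. C9-C8 rises to a double bond. On the right of the arrow O13 sits in the ring between C9 and C11, C8 still has its methyl group, C9 still has its amino group, and C11 still has its amino group and its hydrogen. C11 ends as a stereocentre. Every hydrogen stays on the atom that carried it.

Side by side, then: ring on the left and chain on the right in the ring opening, chain on the left and ring on the right in the ring closure. The ring opening starts with two formal charges and ends with none, while the ring closure carries none on either side. The ring opening's reactant has one nitrogen and no oxygen; the ring closure's has two nitrogens and an oxygen. Four bonds change in each drawing. In each, the atoms on the left of the arrow reappear on the right.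

With the ring opening beside the ring closure, one or more of the bonds that form or break in the first reaction end at a hydrogen atom, in the second reaction none does; both start from one molecule and end as one; the two are paired because their electronic barriers lie within 5.0 kcal/mol, their heavy atoms within three, they share no molecule and are not of one class.

All barriers here stand at ωB97M-V/def2-TZVP on geometries from B3LYP-D3(BJ)/def2-SVP in the gas phase; each barrier is counted from the minimum at the reactant end of the path. Zero-point and thermal terms come from a frequency calculation at B3LYP-D3(BJ)/def2-SVP, at 298.15 K.

For the first reaction, in kcal/mol: 46.3 in electronic energy, 42.6 with zero-point energy, 42.4 as an enthalpy, 43.0 as a free energy (harmonic, 1 atm), 42.8 as a free energy (low modes after Grimme, 1 M). The second reaction's barrier in kcal/mol: electronic energy 42.6; with zero-point energy 42.0; enthalpy 41.4; free energy (harmonic, 1 atm) 42.7; free energy (low modes after Grimme, 1 M) 42.5.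

A move of the standard state from 1 atm to 1 M changes neither free-energy barrier: one species goes in and one saddle point comes out in each reaction. The low modes' treatment after Grimme moves the first reaction's barrier by -0.2 and the second's by -0.2 kcal/mol in the last step, apart from the standard state.

The first reaction's barrier is the higher by 3.7 kcal/mol in electronic energy; in free energy (low modes after Grimme, 1 M) no more than 1.0 kcal/mol lies between the two. Zero-point energy changes the first reaction's barrier less the second's by -3.1, the step to enthalpy by +0.4, the step to free energy by -0.7 and the last step by 0.0 kcal/mol: -3.4 kcal/mol in all, from +3.7 kcal/mol in electronic energy to +0.3 kcal/mol in free energy (low modes after Grimme, 1 M); a plus raises the first reaction's barrier against the second's. Of the four steps zero-point energy moves the gap most; that step leads in 74 of every 100 pairs of this kind (a hydrogen at the changing bonds in one reaction alone; both from one molecule to one) chosen as this one is, computed alike, in which one step leads at all. Adding zero-point energy moves the first reaction's barrier by -3.7 and the second reaction's by -0.6 kcal/mol: the first reaction's step is the lower.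

Back in the ring opening, C1-H1 sits in one of the two methyl groups on C2, the ring carbon bonded to N5. As drawn, the first reaction starts with thirteen bonds to hydrogen, the second with eight. Above 2,500 cm-1 the first reaction has thirteen modes in the reactant and twelve at the saddle point, the second eight and eight; in both the first count equals the number of bonds to hydrogen atoms; the first reaction has one such mode fewer at its saddle point and one bond to hydrogen that breaks, C1-H1; the second reaction has none fewer and none that breaks. The first reaction's zero-point step has -4.3 from the modes above 2,500 cm-1 and +0.6 kcal/mol from all other modes together, the second's -0.5 and -0.1 kcal/mol: the part of the modes above 2,500 cm-1 is the lower in the first reaction. In this pair, as in 79 of 100 of its kind, the lower zero-point step is that of the reaction with a hydrogen among the atoms whose bonds form or break; here every pair of the kind is counted, whichever step leads, and only the two zero-point steps are compared. The modes above 2,500 cm-1 are the stretches of the bonds to hydrogen; in the first reaction the hydrogen whose bond breaks has no such stretch at the saddle point, and that stretch's zero-point energy comes off the barrier; all other modes together close again 0.7 kcal/mol of the gap of 3.8 kcal/mol that the modes above 2,500 cm-1 put between the two zero-point steps.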